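The forecaster could see two drawn molecules, the list of bonds that change, and the setting in which the answer was wanted. It could see no energy, no distance and no optimised geometry. The reaction is `CC(=O)[C:7]#[N+:3][O-:1].CC(=O)O[CH:4]=[CH2:6]>>CC(=O)O[C@H:4]1[C:7](C(C)=O)=[N:3][O:1][CH2:6]1`, and partner A is `CC(=O)[C:7]#[N+:3][O-:1]`, which bears O1, N3 and C7, and partner B is `[CH2:6]=[CH:4]OC(C)=O`, which bears C4 and C6.

What can be read off the drawings? In partner A an acetyl group sits on C7, and C7, N3 and O1 stand in a row, with a formal positive charge on N3 and a formal negative charge on O1. In partner B an acetoxy group sits on C4, and C6 is a plain methylene end. C7-C4 forms and O1-C6 forms, so a ring of five atoms closes in the product. C4-C6 drops to a single bond, and N3-C7 drops from a triple to a double bond.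

How did the reasoning run from there? The forecaster reasoned that the acetyl group makes C7 electrophilic, and that the acetoxy oxygen pushes electron density into the double bond of the other molecule. It expected the carbon-carbon contact to be the stronger one, so that bond should be the tighter of the two at the saddle point. The oxygen-carbon contact should then still be the longer one. The forecaster thought that the acetyl group would ease the climb and that the alkene would be a moderately willing partner. The forecaster argued that a reaction making two sigma bonds and a ring should release much energy, so the saddle point should come early on the way.

What does the saddle point look like? The optimised structure has the reacting atoms in a ring of five, with a single imaginary frequency of 431i cm-1. For the carbon-carbon contact it shows a C7-C4 distance of 2.18 Å at the transition state. On this distance, the forecast of 2.15 Å for C7-C4 is 0.03 Å shorter than the calculated value and counts as a hit. The other contact comes out as an O1-C6 distance of 2.24 Å. The forecast of 2.45 Å for O1-C6 is 0.21 Å longer than the calculated value.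

How far have the bonds come at that point? For what follows, the bond orders are of Wiberg's kind, in the IAO basis and the charges are IAO charges, at B3LYP-D3(BJ)/def2-SVP. In the calculation, C7-C4 has covered 34% of the way to its product bond order at the transition state, and O1-C6 has covered 28% of the way to its product bond order. The measure over both is this: on average the two forming bonds stand at 31% of their change in bond order. The structure also carries a synchronicity of 0.91 at the transition state, and along the path the bonds change in one stage. As to the place of the saddle point on the way, the blind forecast that the transition state would be early holds: the transition state is early.

What does it cost to bend the two molecules into that shape? A convention comes before any energy: what follows is electronic energy at ωB97M-V/def2-TZVP on geometries from B3LYP-D3(BJ)/def2-SVP in the gas phase wherever nothing else is named, with each barrier counted from the complex of the two partners. The analysis of the saddle point finds 21.9 kcal/mol of electronic energy to distort partner A into its transition-state shape at B3LYP-D3(BJ)/def2-SVP in the gas phase. For the other molecule it finds 6.4 kcal/mol of electronic energy to distort partner B into its transition-state shape at B3LYP-D3(BJ)/def2-SVP in the gas phase. Against these stands an electronic interaction energy of -18.3 kcal/mol between the two distorted partners at the transition state at B3LYP-D3(BJ)/def2-SVP in the gas phase.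

Where does the path end? The calculation arrives at a reaction energy in electronic energy between the minima at the two ends of the path at ωB97M-V/def2-TZVP//B3LYP-D3(BJ)/def2-SVP in the gas phase that comes to -39.2 kcal/mol.

How high is the climb? On the same geometries, one of the other functionals yields a barrier of 18.8 kcal/mol in electronic energy above the complex of the two partners at PBE0-D3(BJ)/def2-TZVP//B3LYP-D3(BJ)/def2-SVP in the gas phase. A second one yields a barrier of 21.6 kcal/mol in electronic energy above the complex of the two partners at ωB97X-D/6-311+G(d,p)//B3LYP-D3(BJ)/def2-SVP in the gas phase. The value that was asked for is a barrier of 22.0 kcal/mol in electronic energy above the complex of the two partners at ωB97M-V/def2-TZVP//B3LYP-D3(BJ)/def2-SVP in the gas phase. Set beside it, the blind forecast of 13.5 kcal/mol for the barrier in electronic energy above the complex of the two partners at ωB97M-V/def2-TZVP//B3LYP-D3(BJ)/def2-SVP in the gas phase lies 8.5 kcal/mol under the calculated value.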